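A: The step is `C=C/[CH:9]=[CH:3]\[CH:4]=[C:2](\C)[CH2:6]C>>C=C[CH2:9]/[CH:3]=[CH:4]\[C:2](C)=[CH:6]\C`. The forecaster thought that H6 would leave C6, the methylene carbon of the ethyl group on C2, and travel to C9 at the far end of the chain through C4 and C3.

B: What would bring those two carbons within reach of one hydrogen?

A: The forecaster reasoned that the cis linkage about C4-C3 would hold C6 and C9 close enough for H6 to bridge them.

B: And what does the drawing demand of the bonds?

A: H6-C6 breaks and H6-C9 forms. In the drawing, C6-C2 and C4-C3 each rise to a double bond, and C2-C4 and C3-C9 each drop to a single bond. The step drawn here, read from left to right, is a [1,5]-sigmatropic hydrogen shift.

B: How high would the forecaster go, looking at structures alone?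

A: It reasoned that the conjugated triene of the reactant would lose one conjugative link, because the terminal vinyl group would end up isolated. It expected the step to be mildly uphill on that account. It thought that sharing the hydrogen between two carbons in a cyclic transition state would be costly in itself. The alkyl groups at C2 and C6 should help a little. It judged that the mild uphill push would outweigh that help.

B: And the position of H6 at the top of the path?

A: The forecaster reasoned that a cyclic delocalized transfer close to thermoneutral would leave H6 almost equidistant from C6 and C9. It expected both distances to be stretched. It thought that the slight uphill character would put H6 a little farther from C6 than from C9. The forecaster concluded that the transition state would be central.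

B: What does the calculation give for the climb?

A: Unless something else is named, an energy here is an electronic energy at ωB97X-D/def2-SVP on geometries from B3LYP-D3(BJ)/def2-SVP in the gas phase, and a barrier is counted from the reactant at its lowest located minimum. The step comes with a reaction energy of 6.9 kcal/mol in electronic energy between the separate, relaxed molecules of the two sides at ωB97X-D/def2-SVP//B3LYP-D3(BJ)/def2-SVP in the gas phase. The climb itself is a 41.1 kcal/mol barrier in electronic energy above the reactant at its lowest located minimum at ωB97X-D/def2-SVP//B3LYP-D3(BJ)/def2-SVP in the gas phase. The blind forecast of 38.0 kcal/mol for the barrier in electronic energy above the reactant at its lowest located minimum at ωB97X-D/def2-SVP//B3LYP-D3(BJ)/def2-SVP in the gas phase was 3.1 kcal/mol too low.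

B: Now the hydrogen. Where does it stand?

A: The bond to C6 opens the path with an H6-C6 distance of 1.10 Å at the reactant end of the path, and the saddle point has an H6-C6 distance of 1.43 Å at the transition state. The forecast of 1.43 Å for H6-C6 was exactly right, which counts as a hit. Across from it the optimised structure has an H6-C9 distance of 1.47 Å. The forecast of 1.40 Å for H6-C9 was 0.07 Å too short, which counts as a hit. H6-C6 at the transition state, 1.43 Å, is shorter than H6-C9, 1.47 Å. The new bond settles at an H6-C9 distance of 1.10 Å at the product end of the path. For what comes next, by bond order is meant the Wiberg bond order in the IAO basis, by charge the IAO charge, at B3LYP-D3(BJ)/def2-SVP.

B: What do the two bonds to H6 look like in those terms?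

A: The saddle point shows a bond order of 0.46 for H6-C6 at the transition state and a bond order of 0.43 for H6-C9.

B: And the carbon chain at that point?

A: It carries a bond order of 1.37 for C6-C2 and a bond order of 1.55 for C4-C3. Beside these stand a bond order of 1.35 for C2-C4 and a bond order of 1.28 for C3-C9.

B: How does the path get there?

A: The path runs in one stage, and along the path H6-C6 and H6-C9 change together. The calculation assigns a synchronicity of 0.95 at the transition state.

B: So where on the path does the saddle point stand?

A: H6-C6 has made 52% of its change in bond order at the transition state, and H6-C9 has made 46% of its change in bond order. The two forming and breaking bonds have made 49% of their change in bond order on average. The blind forecast that the transition state would be central holds: this is a central transition state.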